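In the step `[Cl:9][C:5][Cl:7].FC(F)(F)C[C:6]#[CH:1]>>FC(F)(F)C[C:6]1=[CH:1][C@:5]1([Cl:9])[Cl:7]`, which bonds are new on the product side, which are gone, and how far and which way is the reaction energy corrected?

On the alkyne side, C1, the end carbon of the triple bond, carries a hydrogen, and C6, the inner carbon of that bond, carries a methylene group that ends in a trifluoromethyl group. On the carbene side, the reacting carbon C5 carries the two chlorine atoms Cl7 and Cl9.

The step drawn here, read from left to right, is an addition of a singlet carbene to an alkyne (a cyclopropene forms).

The left side holds two separate molecules. One is dichlorocarbene, `[Cl:9][C:5][Cl:7]`, whose neutral carbon C5 is drawn with two bonds. The other is the terminal alkyne `[CH:1]#[C:6]CC(F)(F)F`, a chain of four carbons in which C1 and C6 are joined by the triple bond. The right side holds one molecule, the cyclopropene `FC(F)(F)C[C:6]1=[CH:1][C:5]1([Cl:9])[Cl:7]`, whose ring of three carbons consists of C1, C5 and C6. Two bonds form, C5-C1 and C5-C6, and both start from C5, which is drawn with four bonds in the product. No pair of bonded atoms comes apart. C1-C6 is drawn triple in the alkyne and double in the ring, and one of its three bonds is gone.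

Throughout this class two molecules become one; geometries, harmonic frequencies and energies are all computed at B3LYP-D3(BJ)/def2-SVP in the gas phase; a reaction energy here is the product side's energy less the reactant side's, taken between the separate, relaxed molecules of the two sides; free energies are for ideal gases at 298.15 K, each species at 1 atm. For this step the calculation gives a reaction energy of -71.7 kcal/mol in electronic energy and of -56.6 kcal/mol in free energy: its correction is +15.1 kcal/mol. By itself the entropy term is +12.2 kcal/mol: of two molecules' translation and rotation only one molecule's is left in the product; beside the entropy term stands +2.9 kcal/mol of zero-point energy and thermal enthalpy. Over all 22,021 computed steps in which two molecules become one, whatever their class, none larger than 28 non-hydrogen atoms, the corrections have their median at +18.1 kcal/mol; +16.1 kcal/mol to +19.7 kcal/mol holds four in five; for a step whose class is not counted, that gives: electronic reaction energy plus 18.1 kcal/mol, margin 2.0 kcal/mol. That margin comes from the classes counted, most of them cycloadditions, and does not hold for every class: many steps that join two molecules add only about 15 kcal/mol. Set apart as this class, 239 counted steps show a median correction of +16.0 kcal/mol, with +15.2 kcal/mol to +16.9 kcal/mol for four in five; the step told here stands under that range. With the class known, add 16.0 kcal/mol to a further step's electronic reaction energy to get the one in free energy, with a margin of 0.9 kcal/mol, that range's farthest reach from its median; the two margins come from how far the corrections scatter; the error of the level itself is in neither. Here the rule by the count of molecules yields -53.6 kcal/mol and the calculation -56.6 kcal/mol: a gap of 3.0 kcal/mol, outside that rule's margin of 2.0 kcal/mol. With the class known, -71.7 kcal/mol plus 16.0 kcal/mol comes to -55.7 kcal/mol, which leaves 0.9 kcal/mol to the computed -56.6 kcal/mol, inside the class's margin of 0.9 kcal/mol; on this step the class's rule is the closer of the two; since the class's margin is the longer side of the class's range, a step beyond the end nearer the median can still lie inside that margin.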